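Which atoms change their partners in this step, and what can it teach me about a further step of its class?

Take the groups on the reacting atoms first, in the step as drawn: `c1ccc(Oc2cn[c:1]([N:9]=[N+:2]=[N-:4])[n:7]c2)cc1>>c1ccc(Oc2cn[c:1]3[n:9][n:2][n:4][n:7]3c2)cc1`. The step drawn here, read from left to right, is an azide-tetrazole ring closure.

The molecule on the left is a pyrimidine, a six-membered ring of four carbons and two nitrogens. C1 stands between two ring nitrogens: N7 and an unlabelled one. C1 also carries the azide chain, attached through N9. From N9 the chain runs on to N2 and ends at N4, and as drawn N2 has a formal plus charge and N4 a formal minus charge. The ring carbon opposite C1 carries a phenoxy group, attached through its oxygen.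

The molecule on the right has two fused rings, a six-membered ring and a five-membered ring, which share C1 and N7. The five-membered ring is made up of C1, N9, N2, N4 and N7. N7-N4 is the new bond, and it joins the end of the chain to the ring nitrogen next to C1. N7 has three neighbours on this side: C1, N4 and a ring carbon. No bond between the labelled atoms is gone on the product side. The product is drawn with no formal charge on any atom.

Electronic energies in the gas phase are used throughout; by reaction energy is meant the difference between the reactant and the product, each at its lowest located minimum; one set of geometries, optimised at B3LYP-D3(BJ)/def2-SVP, serves both levels. The reaction energy of this step is 6.8 kcal/mol at B3LYP/def2-SVP, 5.9 kcal/mol at B3LYP-D3(BJ)/def2-SVP; that is a shift of -0.9 kcal/mol. For this class (401 counted steps), shifts run from -1.2 kcal/mol to -0.3 kcal/mol in eight cases of ten, with a median of -0.8 kcal/mol; among those counted, this step lies inside that span. With a further step of this class in hand, the reaction energy at B3LYP-D3(BJ)/def2-SVP is estimated as the one at B3LYP/def2-SVP less 0.8 kcal/mol, usually to within 0.5 kcal/mol (how far the span above reaches from its median); that margin is on the change of level alone. For this step the rule yields 6.8 kcal/mol less 0.8 kcal/mol, that is 6.0 kcal/mol; the calculation at B3LYP-D3(BJ)/def2-SVP has 5.9 kcal/mol; the difference, 0.1 kcal/mol, is inside the margin.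

How often such an estimate holds was counted on some computed cases of the class; for further cases it may hold less often.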